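What a forecaster could see of this step was the drawing alone, with its atoms and the bonds that change; any number from the calculation lay out of its sight. The reaction as drawn is `COC(=O)[N:8]=[N+:1]=[N-:7].O=C[CH:6]=[CH2:5]>>COC(=O)[N:8]1[N:1]=[N:7][C@@H:6](C=O)[CH2:5]1`. As drawn, from left to right, this step is a 1,3-dipolar cycloaddition of an azide to an alkene. Partner A is `COC(=O)[N:8]=[N+:1]=[N-:7]`, which bears N1, N7 and N8, and partner B is `[CH2:5]=[CH:6]C=O`, which bears C5 and C6. In partner A the three nitrogens run in a chain from N8 through N1 to N7, and N8 carries the ester group. In partner B, C5 is the bare methylene end of the double bond and C6 carries the aldehyde group. N8-C5 forms and N7-C6 forms, so a ring of five atoms closes. In the drawn product, N8-N1 drops to a single bond and C5-C6 drops to a single bond.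

From these structures the forecaster reasoned that the ester group on N8 would drain electron density from the azide. It reasoned that the aldehyde on C6 would make the alkene poor in electrons as well. Neither frontier interaction should then be strong, with both partners deactivated toward each other. A barrier judged from so poor a match should also carry the entropy lost when two molecules come together. The forecaster expected the two forming bonds to differ in length. It reasoned that the open terminal carbon C5 should carry N8-C5 as the shorter bond. It reasoned that the aldehyde on C6 should keep N7-C6 longer by stabilising partial charge at that carbon. Both lengths should stand above a full bond and inside van der Waals contact, so the transition state should sit in the middle of the path.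

The calculation now takes over. Unless something else is named, an energy here is a free energy (low modes after Grimme, 1 atm) at ωB97M-V/def2-TZVP on geometries from B3LYP-D3(BJ)/def2-SVP in the gas phase and a barrier is counted from the separated molecules. Between the frontier orbitals of the separate partners, the gap from the HOMO of partner B to the LUMO of partner A at B3LYP-D3(BJ)/def2-SVP, 5.7 eV, is smaller than the gap from the HOMO of partner A to the LUMO of partner B at B3LYP-D3(BJ)/def2-SVP, 6.0 eV. On the cost of distortion, the electronic distortion energy of partner B at B3LYP-D3(BJ)/def2-SVP in the gas phase, 6.5 kcal/mol, is smaller than that of partner A, 19.1 kcal/mol. Opposite this cost stands an electronic interaction energy of -14.3 kcal/mol between the two distorted partners at the transition state at B3LYP-D3(BJ)/def2-SVP in the gas phase. Counted in electronic energy, the step has an 11.2 kcal/mol barrier above the separated molecules, in electronic energy at B3LYP-D3(BJ)/def2-SVP in the gas phase. The full climb comes out as a 32.5 kcal/mol barrier above the separated molecules, in free energy (low modes after Grimme, 1 atm) at ωB97M-V/def2-TZVP//B3LYP-D3(BJ)/def2-SVP in the gas phase. The blind forecast of 29.0 kcal/mol for the barrier in free energy (low modes after Grimme, 1 atm) above the separated molecules at ωB97M-V/def2-TZVP//B3LYP-D3(BJ)/def2-SVP in the gas phase turned out 3.5 kcal/mol too low. The closed ring comes with a -10.6 kcal/mol reaction energy between the separate, relaxed molecules of the two sides, in free energy (low modes after Grimme, 1 atm) at ωB97M-V/def2-TZVP//B3LYP-D3(BJ)/def2-SVP in the gas phase.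

The path runs in one stage. The optimised saddle point has N8-C5 measuring 2.04 Å at the transition state. The forecast of 2.15 Å for N8-C5 turned out 0.11 Å too long, which counts as a hit. The other forming bond appears as N7-C6 measuring 2.30 Å. The forecast of 2.35 Å for N7-C6 turned out 0.05 Å too long, which counts as a hit. For comparison, the closed ring has N8-C5 measuring 1.47 Å at the product end of the path and N7-C6 measuring 1.49 Å.

How far the bonding has moved at the saddle point is a question for the electron count. By bond order is meant the Wiberg bond order in the IAO basis, by charge the IAO charge, at B3LYP-D3(BJ)/def2-SVP. The two forming bonds show N8-C5 with a bond order of 0.37 at the transition state and N7-C6 with a bond order of 0.28. The bonds inside the partners show N8-N1 with a bond order of 1.36, C5-C6 with a bond order of 1.50 and N1-N7 with a bond order of 2.20. N8-C5 has covered 39% of the way to its product bond order, and N7-C6 has covered 29% of the way to its product bond order. On average the two forming bonds stand at 34% of their change in bond order. The blind forecast that the transition state would be central does not hold: this is an early transition state.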